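A forecaster working blind could see the structures of one reaction step and the bonds that change in it, along with the level and the medium, and it could see no number of the calculation. The step as drawn is `C[CH:6]=[CH2:3].C=[C:5]=[C:7](O)[CH2:9]O>>C=[C:5](/[C:7](O)=[CH:9]\O)[CH:6](C)[CH3:3]`. Partner A is `C=[C:5]=[C:7](O)[CH2:9]O`, which bears H9, C5, C7 and C9, and partner B is `[CH2:3]=[CH:6]C`, which bears C3 and C6.

The drawing can be read atom by atom. Partner A is an allene: C5 is its central carbon, with a methylene end on one side and C7 on the other. C7 bears a hydroxyl group and is joined to C9, and C9 bears a second hydroxyl group and H9. In partner B, C6 carries the methyl group and C3 is the methylene end. C3-H9 and C6-C5 form, and C9-H9 breaks. C7-C9 rises to a double bond, while C7-C5 and C6-C3 drop to single bonds. The reacting atoms H9, C3, C6, C5, C7 and C9 form a ring of six atoms at the transition state.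

The forecaster pictured an ene reaction with partner A as the ene component and partner B as the enophile. It reasoned that the hydroxyl group on C9 would weaken the bond to H9. It also reasoned that the hydroxyl group on C7 would make C5 a reasonable nucleophilic terminus. The forecaster thought that partner B would be a poor enophile without an electron-withdrawing group. It concluded that C6-C5 would get little polar assistance and that the barrier would stay above those of activated ene reactions. So poor an enophile should leave C6-C5 long at the transition state. C9-H9 should be stretched beyond its equilibrium length. The forecaster weighed the carbon-carbon bond formation against the hydrogen shift and concluded that the transition state would be central.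

The calculation starts from the frontier orbitals. Partner A has the HOMO of partner A at -6.3 eV at B3LYP-D3(BJ)/def2-SVP and the LUMO of partner A at -0.4 eV at B3LYP-D3(BJ)/def2-SVP. Partner B has the HOMO of partner B at -7.0 eV at B3LYP-D3(BJ)/def2-SVP and the LUMO of partner B at 0.4 eV at B3LYP-D3(BJ)/def2-SVP. The gap from the HOMO of partner A to the LUMO of partner B at B3LYP-D3(BJ)/def2-SVP, 6.7 eV, and the gap from the HOMO of partner B to the LUMO of partner A at B3LYP-D3(BJ)/def2-SVP, 6.6 eV, are about the same.

Energies come next. Energies are given in electronic energy at ωB97M-V/def2-TZVP//B3LYP-D3(BJ)/def2-SVP in the gas phase, unless something else is named, and a barrier is counted from the complex of the two partners. For the climb from the separated molecules, the 28.7 kcal/mol of electronic energy to distort partner A, the 15.0 kcal/mol of electronic energy to distort partner B and the electronic interaction energy of -18.8 kcal/mol between them add up to the barrier of 24.9 kcal/mol in electronic energy above the separated molecules at B3LYP-D3(BJ)/def2-SVP in the gas phase. The step itself carries a 37.4 kcal/mol barrier in electronic energy above the complex of the two partners at ωB97M-V/def2-TZVP//B3LYP-D3(BJ)/def2-SVP in the gas phase. The blind forecast of 32.0 kcal/mol for the barrier in electronic energy above the complex of the two partners at ωB97M-V/def2-TZVP//B3LYP-D3(BJ)/def2-SVP in the gas phase came out 5.4 kcal/mol too low. The overall balance of the step is a -33.8 kcal/mol reaction energy in electronic energy between the minima at the two ends of the path at ωB97M-V/def2-TZVP//B3LYP-D3(BJ)/def2-SVP in the gas phase.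

The geometry is the next question. Along the path the bonds change in one stage. For the new carbon-carbon bond the calculation has C6-C5 at 1.53 Å at the product end of the path and C6-C5 at 2.07 Å at the transition state. The forecast of 2.20 Å for C6-C5 came out 0.13 Å too long, which counts as a hit. The bond that breaks runs from C9-H9 at 1.11 Å at the reactant end of the path to C9-H9 at 1.25 Å at the transition state. The forecast of 1.35 Å for C9-H9 came out 0.10 Å too long, which counts as a hit. Delivery of H9 to C3 goes through C3-H9 at 1.58 Å and ends with C3-H9 at 1.10 Å at the product end of the path.

Lengths leave open the state of the electrons in each bond. By bond order is meant the Wiberg bond order in the IAO basis, by charge the IAO charge, at B3LYP-D3(BJ)/def2-SVP. The calculation assigns a C3-H9 bond order of 0.31 at the transition state, a C6-C5 bond order of 0.45 and a C9-H9 bond order of 0.61. The carbon-carbon bonds of the ring carry a C7-C9 bond order of 1.19, a C7-C5 bond order of 1.38 and a C6-C3 bond order of 1.44. Measured against their ends, C3-H9 has covered 32% of the way to its product bond order, C6-C5 has covered 46% of the way to its product bond order and C9-H9 has covered 34% of the way to its product bond order. The step shows a synchronicity of 0.89 at the transition state. The three forming and breaking bonds have made 37% of their change in bond order on average at the transition state. The blind forecast that the transition state would be central does not hold: this is an early transition state.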